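A: What the forecaster could see was the reactant `C/[C:5](=N/N)[O:3][CH:7]=[CH2:2]`, the product `C/[C:5](=N/N)[CH2:2][CH:7]=[O:3]`, the list of bonds that change, and the level and medium. It saw no energy, no length and no bond order.

B: And what do the structures say by themselves?

A: C5 carries a methyl group and a double bond to a nitrogen that bears an amino group. In the reactant C5 is bonded to O3, in the product to C2. C5-O3 breaks and C5-C2 forms. C7-O3 rises to a double bond. C7-C2 drops to a single bond. The reacting atoms C5, O3, C7 and C2 form a ring of four.

B: How did the forecaster get from there to a barrier?

A: The forecaster reasoned that a four-center shift lacks the favorable orbital pairing of a six-center one, so it expected a high barrier. It thought that the nitrogen-bearing substituent could delocalize positive charge developing on C5, and that this should bring the barrier down somewhat. The forecaster pictured some ion-pair character, with the oxygen side expected to take up negative charge.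

B: And the look of the saddle point?

A: The forecaster argued that a stabilized migrating carbon and a product of much lower energy should give a balanced transition state. It expected a stretched carbon-oxygen bond, and it expected the new carbon-carbon bond to be still long and only partly made.

B: Then the geometry from the calculation, please.

A: The calculation gives C5-C2 at 2.32 Å and C5-O3 at 2.11 Å at the transition state.

B: What do bond orders and charges mean here?

A: A note on that: bond orders are Wiberg bond orders in the IAO basis and charges are IAO charges, at B3LYP-D3(BJ)/def2-SVP on the data set's geometries. The saddle point shows a C5-C2 bond order of 0.27 at the transition state and a C5-O3 bond order of 0.29. In the other two ring bonds the calculation gives a C7-O3 bond order of 1.44 and a C7-C2 bond order of 1.45.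

B: How far has each of the two main bonds come?

A: In shares of the change: C5-C2 has made 27% of its change in bond order, and C5-O3 has made 69% of its change in bond order. On the pair as a whole: the two forming and breaking bonds have made 48% of their change in bond order on average.

B: And the charges on the ring atoms?

A: The calculation finds C5 with a charge of 0.28 e, O3 with a charge of -0.50 e and C2 with a charge of -0.48 e.

B: Now the energies. By which convention?

A: By this one: what follows is electronic energy at B3LYP-D3/TZVP in the gas phase wherever nothing else is named, with each barrier counted from the reactant as the data set optimised it on its own. The energies are the RGD1 data set's own, at B3LYP-D3/TZVP; the set assigned the saddle point to this reaction with a trained classifier and reports no path followed from it at a DFT level; bond orders and charges are ours, at B3LYP-D3(BJ)/def2-SVP on the data set's geometries. The calculation gives a 51.6 kcal/mol barrier in electronic energy at B3LYP-D3/TZVP in the gas phase (above the reactant as the data set optimised it on its own).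

B: And between the two sides?

A: The calculation gives a reaction energy of -14.2 kcal/mol in electronic energy at B3LYP-D3/TZVP in the gas phase (between the molecules of the two sides, each as the data set optimised it on its own). For the back reaction it gives a reverse barrier of 65.7 kcal/mol in electronic energy at B3LYP-D3/TZVP in the gas phase (above the product as the data set optimised it on its own).

B: Then the verdicts, guess by guess. The barrier?

A: On the barrier: the blind forecast of 42.0 kcal/mol for the barrier in electronic energy at B3LYP-D3/TZVP in the gas phase (above the reactant as the data set optimised it on its own) came out 9.6 kcal/mol too low.

B: The forming bond?

A: On its length: the blind forecast of 2.15 Å for C5-C2 at the transition state came out 0.17 Å too short.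

B: The breaking bond?

A: On its length: the forecast of 1.95 Å for C5-O3 came out 0.16 Å too short.

B: And the position of the saddle point?

A: On that: the blind forecast that the transition state would be central holds: the saddle point is central.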